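What could the forecaster see, and what not? The forecaster saw the structures, the bonds that change, the level and the medium; it saw no number of the calculation. The step as drawn is `CC/[C:3]([N:4]=[N+:5]=[N-:7])=[N:6]\C>>CC[c:3]1[n:4][n:5][n:7][n:6]1C`. The step drawn here, read from left to right, is an azide-tetrazole ring closure.

Which atoms are in play? C3 carries the ethyl group and is double-bonded to N6, the nitrogen that bears the methyl group. C3 also holds the azide chain through N4, and N7 stands at the far end of that chain. One bond forms as drawn, N6-N7. The product, `CCc1nnnn1C`, holds a five-membered ring.

How high should the climb be? The forecaster pictured N7 and N6 swinging toward each other as the chain bent into an arc. It expected N6 to be well aligned for the attack once that arc had formed. The forecaster thought the cost would lie in three places: bending the azide, rotating the chain into a planar arc, and losing the azide's own conjugation as the new bond developed. It reasoned from these costs to a single figure for the barrier.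

Where on the path should the saddle point lie? The forecaster reasoned that the new ring would make the step exothermic. It expected the transition state to come before the ring had contracted. The forming N6-N7 distance should stay long against the final ring bond, with the two atoms already in contact. The azide should be only partly bent and the imine should be largely intact. The forecaster guessed one value for that distance. It concluded that the transition state would be central.

How high is the climb in the calculation? Unless something else is named, an energy here is an electronic energy at ωB97M-V/def2-TZVP on geometries from B3LYP-D3(BJ)/def2-SVP in the gas phase, and a barrier is counted from the minimum at the reactant end of the path. The path runs in one stage, through a saddle point with a single imaginary frequency of 280i cm-1. The calculation gives a barrier in electronic energy above the minimum at the reactant end of the path at ωB97M-V/def2-TZVP//B3LYP-D3(BJ)/def2-SVP in the gas phase that comes to 13.8 kcal/mol. The blind forecast of 17.0 kcal/mol for the barrier in electronic energy above the minimum at the reactant end of the path at ωB97M-V/def2-TZVP//B3LYP-D3(BJ)/def2-SVP in the gas phase came out 3.2 kcal/mol too high.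

What does the step as a whole deliver? It comes with a reaction energy in electronic energy between the minima at the two ends of the path at ωB97M-V/def2-TZVP//B3LYP-D3(BJ)/def2-SVP in the gas phase that comes to -22.9 kcal/mol.

How far apart are the two closing atoms at the saddle point? The optimised structure has an N6-N7 distance of 2.18 Å at the transition state. The forecast of 2.05 Å for N6-N7 came out 0.13 Å too short, which counts as a hit. Next comes an N6-N7 distance of 1.35 Å at the product end of the path.

What do the two closing atoms carry along the way? Bond orders are Wiberg bond orders in the IAO basis and charges are IAO charges, at B3LYP-D3(BJ)/def2-SVP. The path begins with N6 with a charge of -0.32 e at the reactant end of the path, and the saddle point has N6 with a charge of -0.25 e at the transition state. For the other partner, the path begins with N7 with a charge of -0.14 e at the reactant end of the path, and the saddle point has N7 with a charge of -0.08 e at the transition state.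

How far have the bonds come at the saddle point? The ring bond shows a bond order of 0.33 for N6-N7. Around it in the chain stand a bond order of 1.11 for C3-N4, a bond order of 1.75 for N6-C3 and a bond order of 2.21 for N5-N7. N6-N7 has made 24% of its change in bond order. The blind forecast that the transition state would be central does not hold: this is an early transition state.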